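The ring in which the bonds change has six atoms at the saddle point of this step: `C[C@:9](c1cccc(F)c1)([CH2:4][CH:7]=[CH2:6])[CH:3]=[CH2:5]>>C/[C:9](c1cccc(F)c1)=[CH:3]\[CH2:5][CH2:6][CH:7]=[CH2:4]`. Read along the reactant and those six atoms lie in an open chain. C6 is double-bonded to C7, C7 is joined to C4, C4 to C9, C9 to C3, and C3 is double-bonded to C5. C9 also carries a methyl group and a fluorophenyl ring. The two ends of the chain, C5 and C6, are the atoms that meet: C6-C5 forms and C4-C9 breaks. C7-C4 rises to a double bond and C9-C3 rises to a double bond, while C6-C7 drops to a single bond and C3-C5 drops to a single bond.

As drawn, from left to right, this step is a Cope rearrangement.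

The saddle point and the minima on both sides were optimised at B3LYP-D3(BJ)/def2-SVP in the gas phase, and the ring at that saddle point is a boat. Every other level in this account is a single point on those same structures. A chemist planning this rearrangement wants plain answers. How high is the barrier at the level of the geometry? How much energy does the step release or take up? What do those two numbers read at the other levels?

For the energies, unless something else is named, an energy here is an electronic energy at B3LYP-D3(BJ)/def2-SVP in the gas phase and a barrier is counted from the reactant at its lowest located minimum. The calculation puts the step at a barrier of 35.1 kcal/mol in electronic energy above the reactant at its lowest located minimum at B3LYP-D3(BJ)/def2-SVP in the gas phase. Beside that barrier stands a reaction energy of -5.8 kcal/mol in electronic energy between the reactant and the product, each at its lowest located minimum at B3LYP-D3(BJ)/def2-SVP in the gas phase.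

The next level is the same one with the dispersion term taken off. The step there has a barrier of 36.9 kcal/mol in electronic energy above the reactant at its lowest located minimum at B3LYP/def2-SVP//B3LYP-D3(BJ)/def2-SVP in the gas phase. Its partner is a reaction energy of -8.9 kcal/mol in electronic energy between the reactant and the product, each at its lowest located minimum at B3LYP/def2-SVP//B3LYP-D3(BJ)/def2-SVP in the gas phase. At B3LYP-D3(BJ)/def2-SVP, in electronic energy, the D3(BJ) dispersion term lowers the barrier, counted from the reactant at its lowest located minimum, by 1.8 kcal/mol.

A second functional comes next, on two basis sets. On the first of them the step has a barrier of 43.0 kcal/mol in electronic energy above the reactant at its lowest located minimum at M06-2X/6-31G(d)//B3LYP-D3(BJ)/def2-SVP in the gas phase. Beside that barrier stands a reaction energy of -4.6 kcal/mol in electronic energy between the reactant and the product, each at its lowest located minimum at M06-2X/6-31G(d)//B3LYP-D3(BJ)/def2-SVP in the gas phase. From B3LYP-D3(BJ)/def2-SVP to M06-2X/6-31G(d)//B3LYP-D3(BJ)/def2-SVP the barrier, counted from the reactant at its lowest located minimum, rises by 7.9 kcal/mol; both barriers are in electronic energy in the gas phase.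

The second basis set gives the step a barrier of 42.2 kcal/mol in electronic energy above the reactant at its lowest located minimum at M06-2X/def2-TZVP//B3LYP-D3(BJ)/def2-SVP in the gas phase. Its partner is a reaction energy of -4.0 kcal/mol in electronic energy between the reactant and the product, each at its lowest located minimum at M06-2X/def2-TZVP//B3LYP-D3(BJ)/def2-SVP in the gas phase. From B3LYP-D3(BJ)/def2-SVP to M06-2X/def2-TZVP//B3LYP-D3(BJ)/def2-SVP the barrier, counted from the reactant at its lowest located minimum, rises by 7.1 kcal/mol; both barriers are in electronic energy in the gas phase.

A third functional closes the round, again on two basis sets. On the first of them the step has a barrier of 45.1 kcal/mol in electronic energy above the reactant at its lowest located minimum at ωB97X-D/def2-SVP//B3LYP-D3(BJ)/def2-SVP in the gas phase. Beside that barrier stands a reaction energy of -5.0 kcal/mol in electronic energy between the reactant and the product, each at its lowest located minimum at ωB97X-D/def2-SVP//B3LYP-D3(BJ)/def2-SVP in the gas phase. From B3LYP-D3(BJ)/def2-SVP to ωB97X-D/def2-SVP//B3LYP-D3(BJ)/def2-SVP the barrier, counted from the reactant at its lowest located minimum, rises by 10.0 kcal/mol; both barriers are in electronic energy in the gas phase.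

The second basis set gives the step a barrier of 44.1 kcal/mol in electronic energy above the reactant at its lowest located minimum at ωB97X-D/def2-TZVP//B3LYP-D3(BJ)/def2-SVP in the gas phase. Its partner is a reaction energy of -4.9 kcal/mol in electronic energy between the reactant and the product, each at its lowest located minimum at ωB97X-D/def2-TZVP//B3LYP-D3(BJ)/def2-SVP in the gas phase. From B3LYP-D3(BJ)/def2-SVP to ωB97X-D/def2-TZVP//B3LYP-D3(BJ)/def2-SVP the barrier, counted from the reactant at its lowest located minimum, rises by 9.0 kcal/mol; both barriers are in electronic energy in the gas phase.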